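`C/[CH:4]=[CH:5]/[CH:6]=[CH2:1].c1cc(C[CH:7]=[O:3])ccn1`

I start with the ring. Six atoms make up the ring of the reacting atoms at the saddle point: C1, C6, C5, C4, C7 and O3. Now I write the step out in full: `C/[CH:4]=[CH:5]/[CH:6]=[CH2:1].c1cc(C[CH:7]=[O:3])ccn1>>C[C@H:4]1[CH:5]=[CH:6][CH2:1][O:3][C@H:7]1Cc1ccncc1`.

As drawn, from left to right, this step is a hetero-Diels-Alder reaction of a diene with a heterodienophile.

I read the left side. C4=C5 and C6=C1 are the two double bonds of the chain, and C4 carries a methyl group. The partner has a carbon-oxygen double bond, C7-O3, and C7 carries a methylene group linked to a pyridine ring. On the right, C4-C7 is a new bond. C1-O3 is a new bond too. That gives two new bonds, and a drawn ring of six atoms closes. C5-C6 rises to a double bond. C4-C5 and C6-C1 each drop to a single bond. C7-O3 drops to a single bond as well.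

The shape at the saddle point is endo. I take that saddle point and the minima on both sides as optimised at B3LYP-D3(BJ)/def2-SVP. Every other level here is a single point on those structures.

My questions are plain. How high is the barrier at each level? Where does the product side lie? How far does each barrier stand from the one at the level of the geometry?

Unless the sentence names something else, read every energy as electronic energy at B3LYP-D3(BJ)/def2-SVP in the gas phase and every barrier as measured from the separated molecules. For the optimised structures, the calculation finds a 17.6 kcal/mol barrier at B3LYP-D3(BJ)/def2-SVP in the gas phase, in electronic energy, above the separated molecules. I take the next single point and write down a 23.9 kcal/mol barrier at ωB97M-V/def2-TZVP//B3LYP-D3(BJ)/def2-SVP in the gas phase, in electronic energy, above the separated molecules. The last single point gives a 24.8 kcal/mol barrier at ωB97X-D/def2-TZVP//B3LYP-D3(BJ)/def2-SVP in the gas phase, in electronic energy, above the separated molecules.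

Now the reaction energies, in the same sequence. I begin with a -26.2 kcal/mol reaction energy at B3LYP-D3(BJ)/def2-SVP in the gas phase, in electronic energy, between the separate, relaxed molecules of the two sides. Next I note a -27.5 kcal/mol reaction energy at ωB97M-V/def2-TZVP//B3LYP-D3(BJ)/def2-SVP in the gas phase, in electronic energy, between the separate, relaxed molecules of the two sides. Then I note a -25.7 kcal/mol reaction energy at ωB97X-D/def2-TZVP//B3LYP-D3(BJ)/def2-SVP in the gas phase, in electronic energy, between the separate, relaxed molecules of the two sides.

Back to the barrier, and to my last question. I take the levels one at a time. Set against B3LYP-D3(BJ)/def2-SVP, ωB97M-V/def2-TZVP//B3LYP-D3(BJ)/def2-SVP raises the barrier, counted from the separated molecules, by 6.3 kcal/mol; both barriers are in electronic energy in the gas phase. I move on to the remaining level. Set against B3LYP-D3(BJ)/def2-SVP, ωB97X-D/def2-TZVP//B3LYP-D3(BJ)/def2-SVP raises the barrier, counted from the separated molecules, by 7.2 kcal/mol; both barriers are in electronic energy in the gas phase.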